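`C/[N:8]=[N+:5](\C)[N-:1]C.[CH2:2]=[CH2:7]>>C[N:8]1[N:5](C)[N:1](C)[CH2:7][CH2:2]1`

`COC(=O)[N-:1]/[N+:5](C)=[N:8]/C.[CH2:2]=[CH2:7]>>COC(=O)[N:1]1[N:5](C)[N:8](C)[CH2:2][CH2:7]1`

The two reactions drawn here belong to one class: read from left to right, each is a 1,3-dipolar cycloaddition of an azimine to an alkene.

The single change between the two structures stands on N1: the methyl member carries a methyl group on that atom, the methoxycarbonyl member a methoxycarbonyl group, an ester group joined to N1 through its carbonyl carbon. The rest of the two drawings is shared. Each azimine is an open chain of three nitrogen atoms, N1, N5 and N8. N1 bears the formal negative charge, N5 bears the formal positive charge and a methyl group, and N8 bears a methyl group and is joined to N5 by a double bond. The partner in both reactions is ethene, whose two carbons are C2 and C7. Two bonds form in each reaction: N8-C2 and N1-C7. No bond breaks as drawn; N8-N5 drops to a single bond, and C2-C7 drops to a single bond. The changed group therefore stands directly on an atom that gains a bond. Each product is a saturated five-membered ring of N8, N5, N1, C7 and C2 with no formal charges. The methyl member's ring has methyl groups on all three nitrogen atoms; the methoxycarbonyl member's ring has the methoxycarbonyl group on N1 and methyl groups on N5 and N8.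

A barrier means, for both members, the height above the separated molecules; one set of geometries, from the gas phase, serves both media; the numbers compared are electronic energies at B3LYP-D3(BJ)/def2-SVP; which barrier is the lower is said only for gaps over 1.0 kcal/mol.

The barriers in the gas phase are 14.2 kcal/mol for the methyl member and 4.6 kcal/mol for the methoxycarbonyl member; the methoxycarbonyl member's is the lower by 9.6 kcal/mol.

For the methyl member the barrier in a conductor-like polarizable continuum model of toluene is 15.6 kcal/mol, for the methoxycarbonyl member it is 6.2 kcal/mol: the methoxycarbonyl member has the lower barrier, by 9.4 kcal/mol.

The change from the gas phase to the conductor-like model of toluene moves the methyl member's barrier by +1.4 kcal/mol and the methoxycarbonyl member's by +1.6 kcal/mol; the methoxycarbonyl member's barrier less the methyl member's makes a gap of -9.6 kcal/mol before the change and of -9.4 kcal/mol after, a move of 0.2 kcal/mol.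

Among 133 counted pairs that 124 reactions of the class form, the median size of a barrier's move is 2.7 kcal/mol, that of a gap's move 0.5 kcal/mol; 1.0 kcal/mol or less is the move of eight gaps in ten; of the 78 pairs whose gap is called in the gas phase, the order in the conductor-like model of toluene is the same in 62, the reverse in none and too close to call in 16; this pair is among those counted.

When a further pair of the class is taken up, the gap in the gas phase stands for the gap in the conductor-like model of toluene, give or take 1.0 kcal/mol in eight cases of ten; the barriers themselves move at least twice as far: 2.7 kcal/mol in the median against 0.5 kcal/mol; how true the continuum model is lies outside these numbers.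

The gap of this pair moves by 0.2 kcal/mol, which lies within the 1.0 kcal/mol that covers eight cases of ten; the methoxycarbonyl member has the lower barrier in the gas phase and in the conductor-like model of toluene alike: the order holds.

How often such an estimate holds was counted on some computed cases of the class; for further cases it may hold less often.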